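`O=CC[C@:4]1([Cl:7])[N:1]=[N:9]1`

Student: What can I read off this step from its drawing alone?

Tutor: Look at C4 and what it carries: Cl7, and a methylene group that leads on to an aldehyde group. The step as drawn is `O=CC[C@:4]1([Cl:7])[N:1]=[N:9]1>>O=CC[C:4][Cl:7].[N:1]#[N:9]`. As drawn, from left to right, this step is a loss of dinitrogen from a diazirine to a carbene. The reactant, `O=CC[C:4]1([Cl:7])[N:1]=[N:9]1`, is one molecule with a three-membered ring made of one carbon and two nitrogens. A double bond joins the two nitrogens of that ring. The product side holds two molecules. One is `[N:1]#[N:9]`, dinitrogen, made of N1 and N9 alone. The other is `O=CC[C:4][Cl:7]`, the carbene, which holds all the remaining atoms. On that side C4 bears two bonds, where it bore four in the reactant, and the drawing puts no formal charge on it. Now take the bonds that change. C4-N1 breaks and C4-N9 breaks, and with them the ring is gone. N1-N9 rises to a triple bond.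

Everything here is at B3LYP-D3(BJ)/def2-SVP in the gas phase, the geometries and harmonic frequencies too; for both reaction energies the reactant side's energy is taken off the product side's: a difference between the separate, relaxed molecules of the two sides; in this class one molecule becomes two. The electronic reaction energy of this step, 14.6 kcal/mol, becomes 10.8 kcal/mol with zero-point energy: the correction amounts to -3.8 kcal/mol. The correction is a change in zero-point energy, the energy that every vibration keeps even at absolute zero: where one molecule splits, some of its vibrations turn into translation and rotation of the two parts, which takes from the product side's zero-point energy. Across all classes, over 8,144 computed steps in which one molecule becomes two (none larger than 24 non-hydrogen atoms), the median of the corrections is -3.8 kcal/mol and four in five fall between -5.0 kcal/mol and -2.4 kcal/mol; where no class is known, take 3.8 kcal/mol off the electronic reaction energy and keep a margin of 1.4 kcal/mol. In this one class 107 steps are counted: median correction -4.1 kcal/mol, four fifths of them between -4.4 kcal/mol and -3.2 kcal/mol; this step lies inside that range. The reaction energy with zero-point energy of a further step of this class is estimated by its electronic reaction energy less 4.1 kcal/mol, the margin being 0.9 kcal/mol, that range's farthest reach from its median; such a margin covers the correction alone and says nothing of how accurate either reaction energy is. On this step the rule by the count of molecules gives 10.8 kcal/mol, which is the computed value to the tenth. Worked with the class's median, 14.6 kcal/mol less 4.1 kcal/mol comes to 10.5 kcal/mol, 0.3 kcal/mol from the computed 10.8 kcal/mol, inside the class's margin of 0.9 kcal/mol; here the coarser rule comes nearer.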